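The dipole `C1CC1[C:2]#[N+:9][O-:6]` carries a cyclopropyl group on C2, the carbon at one end of its chain of three atoms. N9 stands next to C2 and bears the formal positive charge, and O6, with the formal negative charge, closes the chain at the other end. The alkene `CC[C:3](C)=[CH2:7]` has two distinct ends: C7 is a bare methylene, while C3 bears a methyl and an ethyl group.

Each end of the dipole must bond to one end of the alkene, and that can happen in two ways. The first is the substituted carbon at carbon path, `C1CC1[C:2]#[N+:9][O-:6].CC[C:3](C)=[CH2:7]>>CC[C@@:3]1(C)[C:2](C2CC2)=[N:9][O:6][CH2:7]1`, in which C2-C3 forms and O6-C7 forms. The second is the substituted carbon at oxygen path, `C1CC1[C:2]#[N+:9][O-:6].CC[C:3](C)=[CH2:7]>>CC[C@:3]1(C)[O:6][N:9]=[C:2](C2CC2)[CH2:7]1`, in which C2-C7 forms and O6-C3 forms. Both products, `CC[C@:3]1(C)[CH2:7][O:6][N:9]=[C:2]1C1CC1` and `CC[C@@:3]1(C)[CH2:7][C:2](C2CC2)=[N:9][O:6]1`, are five-membered rings that keep C2, N9 and O6 in a row. In both paths C3-C7 drops to a single bond, C2-N9 drops from a triple to a double bond, and the reacting atoms form a ring of five atoms at the transition state.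

The forecaster reasoned that C2 was the more electrophilic end of the dipole. It reasoned that the two alkyl groups on C3 would push electron density toward C7. The forecaster argued that bonding C2 to C7 would pair the best-matched orbital lobes. It thought that this pairing would also keep C3 away from the cyclopropyl group, and it reasoned that the small oxygen would engage C3. The forecaster expected that the substituted carbon at oxygen path would have the lower barrier. It reasoned that alkyl groups would polarize the alkene only weakly, and it judged that this would limit the gap.

For the energies, what follows is electronic energy at ωB97M-V/def2-TZVP on geometries from B3LYP-D3(BJ)/def2-SVP in the gas phase wherever nothing else is named, with each barrier counted from the separated molecules. The blind forecast that the substituted carbon at oxygen path would have the lower barrier holds: the barrier in electronic energy above the separated molecules at ωB97M-V/def2-TZVP//B3LYP-D3(BJ)/def2-SVP in the gas phase on the substituted carbon at carbon path, 17.2 kcal/mol, is higher than that on the substituted carbon at oxygen path, 12.8 kcal/mol. The size of the gap comes next. The blind forecast of 3.0 kcal/mol for the gap by which the substituted carbon at oxygen path would lie below the other, both barriers taken in electronic energy above the separated molecules at ωB97M-V/def2-TZVP//B3LYP-D3(BJ)/def2-SVP in the gas phase, came out 1.4 kcal/mol too small, which counts as a hit. In the calculation, the barrier in electronic energy above the separated molecules at ωB97M-V/def2-TZVP//B3LYP-D3(BJ)/def2-SVP in the gas phase of the substituted carbon at oxygen path lies 4.4 kcal/mol below that of the substituted carbon at carbon path, and the substituted carbon at oxygen path is favoured over the substituted carbon at carbon path, of the paths computed. The geometry calculations carry energies of their own: the barrier in electronic energy above the separated molecules at B3LYP-D3(BJ)/def2-SVP in the gas phase on the substituted carbon at carbon path, 12.6 kcal/mol, is higher than that on the substituted carbon at oxygen path, 8.4 kcal/mol. On the product side, the reaction energy in electronic energy between the separate, relaxed molecules of the two sides at ωB97M-V/def2-TZVP//B3LYP-D3(BJ)/def2-SVP in the gas phase on the substituted carbon at oxygen path, -52.5 kcal/mol, is lower than that on the substituted carbon at carbon path, -47.9 kcal/mol.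

Attention now turns to the two saddle points, and here by bond order is meant the Wiberg bond order in the IAO basis, by charge the IAO charge, at B3LYP-D3(BJ)/def2-SVP. The transition state is early in both paths, and the two paths are about the same in the mean share of their change in bond order that the two forming bonds have made and the charge on C2, all at the transition state. Synchronicity is a different matter. The synchronicity at the transition state of the substituted carbon at oxygen path, 0.82, is smaller than that at the transition state of the substituted carbon at carbon path, 0.92.

The charges on the atoms of the alkene can be set side by side. The two alkene carbons bear 0.00 e on C3 at the transition state of the substituted carbon at carbon path and -0.26 e on C7. In the other pairing they bear -0.33 e on C7 at the transition state of the substituted carbon at oxygen path and 0.08 e on C3. At the oxygen end of the dipole, the charge on O6 at the transition state of the substituted carbon at oxygen path, -0.36 e, is more negative than that at the transition state of the substituted carbon at carbon path, -0.32 e. Does the charge on O6 at the transition state go along with the barrier here?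

In this pair the lower barrier in electronic energy above the separated molecules at ωB97M-V/def2-TZVP//B3LYP-D3(BJ)/def2-SVP in the gas phase goes with the more negative charge on O6 at the transition state.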